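`Br[C:1]([CH:6]=[CH2:5])=[CH2:8].CCC[CH:9]=[O:4]`

The ring in which the bonds change has six atoms: C8, C1, C6 and C5 of one molecule, C9 and O4 of the other. The labels in the reaction mark them: `Br[C:1]([CH:6]=[CH2:5])=[CH2:8].CCC[CH:9]=[O:4]>>CCC[C@H:9]1[CH2:8][C:1](Br)=[CH:6][CH2:5][O:4]1`. As drawn, from left to right, this step is a hetero-Diels-Alder reaction of a diene with a heterodienophile.

What changes in that ring? The two sides of the arrow settle it. The diene `[CH2:5]=[CH:6][C:1](=[CH2:8])Br` carries bromine on C1, and the heterodienophile `CCC[CH:9]=[O:4]` carries a propyl chain on C9. Two bonds form: the new bond C8-C9 joins a terminal methylene carbon to the carbonyl carbon, and the new bond C5-O4 joins the other end of the diene to the oxygen. C1-C6 rises to a double bond. C8-C1 drops to a single bond. C6-C5 drops to a single bond. C9-O4 drops to a single bond. The bromine stays on C1 and the propyl chain stays on C9.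

How high is the barrier on the way to this new ring? A barrier is a difference of two energies, so it stays undefined until its kind of energy, its zero, its level and its medium are named. One saddle point can carry several such numbers, all of them correct. The setting, unless another is named: electronic energy, ωB97M-V/def2-TZVP//B3LYP-D3(BJ)/def2-SVP, the gas phase, with a barrier measured from the separated molecules. For this saddle point the calculation finds a barrier of 25.6 kcal/mol above the separated molecules, in electronic energy at ωB97M-V/def2-TZVP//B3LYP-D3(BJ)/def2-SVP in the gas phase.

What becomes of that number when the structures stay and only the level of theory changes? Keeping the structures of the saddle point and of the minima on both sides as B3LYP-D3(BJ)/def2-SVP gave them, the barrier in electronic energy above the separated molecules in the gas phase is 20.4 kcal/mol at B3LYP-D3(BJ)/def2-SVP, 27.1 kcal/mol at B3LYP/6-31G(d), 22.2 kcal/mol at M06-2X/6-31G(d), 26.6 kcal/mol at ωB97X-D/def2-TZVP and 25.6 kcal/mol at ωB97M-V/def2-TZVP.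

How far does each of the others stand from the level that supplied the geometries? In electronic energy in the gas phase, the change from B3LYP-D3(BJ)/def2-SVP to B3LYP/6-31G(d)//B3LYP-D3(BJ)/def2-SVP raises the barrier, counted from the separated molecules, by 6.7 kcal/mol. Likewise, in electronic energy in the gas phase, the change from B3LYP-D3(BJ)/def2-SVP to M06-2X/6-31G(d)//B3LYP-D3(BJ)/def2-SVP raises the barrier, counted from the separated molecules, by 1.8 kcal/mol. In the same comparison, in electronic energy in the gas phase, the change from B3LYP-D3(BJ)/def2-SVP to ωB97X-D/def2-TZVP//B3LYP-D3(BJ)/def2-SVP raises the barrier, counted from the separated molecules, by 6.2 kcal/mol.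

Where does the step lead? Its end is `CCC[C@H]1CC(Br)=CCO1`, a six-membered ring of five carbons and one oxygen. The step has a -23.2 kcal/mol reaction energy between the minima at the two ends of the path, in electronic energy at B3LYP-D3(BJ)/def2-SVP in the gas phase. The path shows a -24.8 kcal/mol reaction energy between the minima at the two ends of the path, in electronic energy at ωB97M-V/def2-TZVP//B3LYP-D3(BJ)/def2-SVP in the gas phase.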